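Study notes, for later. Start with the groups around the reacting atoms, in the step as drawn: `C[C:5](=[O:6])/[CH:8]=[C:2](/C1OCCO1)[CH3:3]>>C/[C:5]([OH:6])=[CH:8]/[C:2](C1OCCO1)=[CH2:3]`. C5 is a carbonyl carbon with a methyl group of its own, O6 is its oxygen, and C2 carries the methyl carbon C3 alongside a dioxolane ring, a cyclic acetal attached through the carbon between its two oxygens.

As drawn, from left to right, this step is a [1,5] sigmatropic shift of hydrogen from a methyl group, cis to the carbonyl group, to the oxygen of an enone or enal, giving a dienol.

The left side is one molecule, the enone, and H3 is one of the hydrogens on C3. The right side is one molecule, the dienol, where the former H3 stands on O6 as a hydroxyl group and C3 has become a methylene end. The new bond is H3-O6; the bond that is gone is H3-C3. In the drawing, the chain between those two atoms runs through C2, C8 and C5, and its double bonds change places: C3-C2 rises to a double bond, C8-C5 rises to a double bond, C2-C8 drops to a single bond, and C5-O6 drops to a single bond. The diene of the product runs C3, C2, C8, C5, with the hydroxyl oxygen O6 on its C5 end and the acetal carbon on the inner carbon C2.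

Both reaction energies are taken between the reactant and the product, each at its lowest located minimum, the reactant side's energy being taken off the product side's; energies, geometries and harmonic frequencies alike come from B3LYP-D3(BJ)/def2-SVP, gas phase; the class is one in which one molecule becomes another. A correction of +1.2 kcal/mol leads from this step's reaction energy of 6.8 kcal/mol in electronic energy to 8.0 kcal/mol with zero-point energy. Every vibration keeps some energy even at absolute zero, its zero-point energy; the number of molecules stays the same, so no free motion is traded for vibration: the correction comes from vibrations that have grown stiffer or softer. Whatever the class, over 14,077 computed steps in which one molecule becomes another, the largest with 26 non-hydrogen atoms, the corrections have their median at 0.0 kcal/mol; -0.9 kcal/mol to +1.8 kcal/mol holds four in five; for any such step of a class not counted here the electronic reaction energy stands as the estimate; margin 1.8 kcal/mol. In this one class 153 steps are counted: median correction +0.8 kcal/mol, four fifths of them between +0.5 kcal/mol and +1.0 kcal/mol; the step told here stands over that range. On a further step of the class the estimate of the reaction energy with zero-point energy is its electronic reaction energy plus 0.8 kcal/mol, give or take 0.3 kcal/mol, as far as that range reaches from the median; both margins are on the correction between the two kinds of energy, neither on the level's own error. Worked on this step, the rule by the count of molecules keeps 6.8 kcal/mol; computed: 8.0 kcal/mol; 1.2 kcal/mol apart, inside the count's margin of 1.8 kcal/mol. By the class's median, 6.8 kcal/mol plus 0.8 kcal/mol, the estimate for this step is 7.6 kcal/mol: a gap of 0.4 kcal/mol to the computed 8.0 kcal/mol, outside the class's margin of 0.3 kcal/mol; here the class's rule comes nearer.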